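`CC(C)[C:2]#[N+:9][N-:1][C:5](c1ccccc1)=[O:8]`

The bond I have to make is C2-O8, and I read it off `CC(C)[C:2]#[N+:9][N-:1][C:5](c1ccccc1)=[O:8]>>CC(C)[c:2]1[n:9][n:1][c:5](-c2ccccc2)[o:8]1`. No bond breaks as drawn. I fix the left side first. C2 carries the isopropyl group and stands in a triple bond to N9. N9 has the plus charge and N1 the minus charge. N1 is bonded to C5, and C5 carries the phenyl ring and a double bond to O8. Now the right side. C2, N9, N1, C5 and O8 stand in a five-membered ring, with the isopropyl group still on C2 and the phenyl ring still on C5. So O8 has to reach C2. C5-O8 drops to a single bond. N1-C5 rises to a double bond. C2-N9 drops to a double bond.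

The step drawn here, read from left to right, is a ring closure of an N-acyl nitrile imine to a 1,3,4-oxadiazole.

Now I pin down where the structures come from. The saddle point and the minima on both sides were optimised at B3LYP-D3(BJ)/def2-SVP. Every other level I use is a single point on those structures. That leaves two questions open. How high is the saddle point above the reactant? How far does that number differ from level to level?

Energies are given in electronic energy at B3LYP-D3(BJ)/def2-SVP in the gas phase, unless something else is named, and a barrier is counted from the reactant at its lowest located minimum. I begin where the structures were made, with a barrier of 6.1 kcal/mol in electronic energy above the reactant at its lowest located minimum at B3LYP-D3(BJ)/def2-SVP in the gas phase. For the ring closure as a whole I write down a reaction energy of -32.3 kcal/mol in electronic energy between the separate, relaxed molecules of the two sides at B3LYP-D3(BJ)/def2-SVP in the gas phase.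

Now the other levels, one functional after another, and one basis set after another within each. My first single point yields a barrier of 6.3 kcal/mol in electronic energy above the reactant at its lowest located minimum at M06-2X/6-31G(d)//B3LYP-D3(BJ)/def2-SVP in the gas phase. The whole step there comes to a reaction energy of -40.8 kcal/mol in electronic energy between the separate, relaxed molecules of the two sides at M06-2X/6-31G(d)//B3LYP-D3(BJ)/def2-SVP in the gas phase. Set against B3LYP-D3(BJ)/def2-SVP, M06-2X/6-31G(d)//B3LYP-D3(BJ)/def2-SVP moves the barrier, counted from the reactant at its lowest located minimum, by 0.2 kcal/mol, which counts as about the same, both in electronic energy in the gas phase.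

I change the basis set and note a barrier of 7.1 kcal/mol in electronic energy above the reactant at its lowest located minimum at M06-2X/6-311+G(d,p)//B3LYP-D3(BJ)/def2-SVP in the gas phase. The whole step comes to a reaction energy of -36.9 kcal/mol in electronic energy between the separate, relaxed molecules of the two sides at M06-2X/6-311+G(d,p)//B3LYP-D3(BJ)/def2-SVP in the gas phase.

I move on to another functional. This single point yields a barrier of 6.5 kcal/mol in electronic energy above the reactant at its lowest located minimum at PBE0-D3(BJ)/def2-SVP//B3LYP-D3(BJ)/def2-SVP in the gas phase. Beside it I write a reaction energy of -36.5 kcal/mol in electronic energy between the separate, relaxed molecules of the two sides at PBE0-D3(BJ)/def2-SVP//B3LYP-D3(BJ)/def2-SVP in the gas phase. Set against B3LYP-D3(BJ)/def2-SVP, PBE0-D3(BJ)/def2-SVP//B3LYP-D3(BJ)/def2-SVP moves the barrier, counted from the reactant at its lowest located minimum, by 0.4 kcal/mol, which counts as about the same, both in electronic energy in the gas phase.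

I change the basis set once again and note a barrier of 6.0 kcal/mol in electronic energy above the reactant at its lowest located minimum at PBE0-D3(BJ)/def2-TZVP//B3LYP-D3(BJ)/def2-SVP in the gas phase. The whole step comes to a reaction energy of -36.9 kcal/mol in electronic energy between the separate, relaxed molecules of the two sides at PBE0-D3(BJ)/def2-TZVP//B3LYP-D3(BJ)/def2-SVP in the gas phase. Set against B3LYP-D3(BJ)/def2-SVP, PBE0-D3(BJ)/def2-TZVP//B3LYP-D3(BJ)/def2-SVP moves the barrier, counted from the reactant at its lowest located minimum, by 0.1 kcal/mol, which counts as about the same, both in electronic energy in the gas phase.

One entry remains, and I finish it. The calculation finds a barrier of 5.9 kcal/mol in electronic energy above the reactant at its lowest located minimum at ωB97X-D/6-311+G(d,p)//B3LYP-D3(BJ)/def2-SVP in the gas phase. Beside it stands a reaction energy of -36.3 kcal/mol in electronic energy between the separate, relaxed molecules of the two sides at ωB97X-D/6-311+G(d,p)//B3LYP-D3(BJ)/def2-SVP in the gas phase. Set against B3LYP-D3(BJ)/def2-SVP, ωB97X-D/6-311+G(d,p)//B3LYP-D3(BJ)/def2-SVP moves the barrier, counted from the reactant at its lowest located minimum, by 0.2 kcal/mol, which counts as about the same, both in electronic energy in the gas phase.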